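`c1cc([C:3]#[N+:9][N-:1][CH:2]=[CH2:5])ccn1`

A pyridine ring sits on C3, the carbon at the end of the triple bond to N9. N9 carries the formal positive charge and N1, next to it, the formal negative charge. N1 bears a vinyl group, with C2 as its inner carbon and C5 as its methylene end. The step as drawn is `c1cc([C:3]#[N+:9][N-:1][CH:2]=[CH2:5])ccn1>>c1cc([C:3]2=[N:9][N:1]=[CH:2][CH2:5]2)ccn1`.

As drawn, from left to right, this step is a 1,5-electrocyclisation of an N-vinyl nitrile imine.

Which bonds have to change? The chain runs C3, N9, N1, C2, C5, so a new bond C3-C5 closes a five-membered ring. In the drawn product, C3-N9 drops to a double bond, N1-C2 rises to a double bond and C2-C5 drops to a single bond. The formal charges are gone from the drawing.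

How close do the two ends of the chain come at the point of highest energy? The optimised structures show C3-C5 at 2.39 Å at the transition state and C3-C5 at 1.50 Å at the product end of the path.

To follow the bonds along the path, note that bond orders are Wiberg bond orders in the IAO basis and charges are IAO charges, at B3LYP-D3(BJ)/def2-SVP. How far has the new bond come? The transition state shows C3-C5 with a bond order of 0.33 at the transition state, and C3-C5 has covered 28% of the way to its product bond order.

And the bonds of the chain? At the transition state, the calculation has C3-N9 with a bond order of 1.99 and C2-C5 with a bond order of 1.56. The two bonds at N1 appear as N1-C2 with a bond order of 1.35 and N1-N9 with a bond order of 1.35.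

Does charge shift between the two atoms that close the ring? The path begins with C3 with a charge of 0.05 e at the reactant end of the path and C5 with a charge of -0.36 e. The saddle region then has C3 with a charge of 0.06 e at the transition state and C5 with a charge of -0.37 e.

Where between reactant and product does this structure lie? This is an early transition state. Does anything interrupt the way there? The path has a single stage.

How high is the climb? For the energies, barriers are counted from the reactant at its lowest located minimum; unless something else is named they are given in electronic energy, in the gas phase, at PBE0-D3(BJ)/def2-SVP//B3LYP-D3(BJ)/def2-SVP. The calculation gives a barrier of 18.6 kcal/mol in electronic energy above the reactant at its lowest located minimum at PBE0-D3(BJ)/def2-SVP//B3LYP-D3(BJ)/def2-SVP in the gas phase.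

Where does the step end? The closed ring stands at a reaction energy in electronic energy between the separate, relaxed molecules of the two sides at PBE0-D3(BJ)/def2-SVP//B3LYP-D3(BJ)/def2-SVP in the gas phase that comes to -42.4 kcal/mol. On the same geometries the more reliable ωB97M-V/def2-TZVP gives this step a reaction energy of -50.1 kcal/mol. ωB97M-V/def2-TZVP also gives this step a barrier of 14.2 kcal/mol, though there it is not clearly the better level.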